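As drawn, `C/[N:5]=[CH:6]/[C:7](C1CC1)=[N+:1]=[N-:2]>>C[n:5]1[cH:6][c:7](C2CC2)[n:1][n:2]1` has a methyl group on N5, a hydrogen on C6 and a cyclopropyl group on C7.

The step drawn here, read from left to right, is a ring closure of an alpha-diazoimine to a 1,2,3-triazole.

On the left, `C/[N:5]=[CH:6]/[C:7](=[N+:1]=[N-:2])C1CC1` is an open chain: N5 is the imine nitrogen, double-bonded to C6, and a single bond joins C6 to C7, the carbon of the diazo group. That diazo group runs from C7 through N1 to N2, with a formal plus charge on N1 and a formal minus charge on N2. On the right, `C[n:5]1[cH:6][c:7](C2CC2)[n:1][n:2]1` carries no formal charges and has a five-membered ring made of N5, C6, C7, N1 and N2. The new bond is N5-N2, between the imine nitrogen and the terminal diazo nitrogen, and it closes the ring. No bond breaks. In a drawing of the ring with alternating single and double bonds, N5-C6 and C7-N1 each drop to a single bond and C6-C7 rises to a double bond.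

The two reaction energies told here are taken between the reactant and the product, each at its lowest located minimum, as the product side's energy less the reactant side's; energies, geometries and harmonic frequencies alike come from B3LYP-D3(BJ)/def2-SVP, gas phase; in this class one molecule becomes another. A correction of +2.2 kcal/mol leads from this step's reaction energy of -24.8 kcal/mol in electronic energy to -22.6 kcal/mol with zero-point energy. Zero-point energy is what vibrations hold even at absolute zero; no molecule is gained or lost here, so the correction reflects stiffer or softer vibrations, not more or fewer of them. Over all 14,077 computed steps in which one molecule becomes another, whatever their class, none larger than 26 non-hydrogen atoms, the correction has a median of 0.0 kcal/mol, and four in five lie between -0.9 kcal/mol and +1.8 kcal/mol; for any such step of a class not counted here the electronic reaction energy stands as the estimate; margin 1.8 kcal/mol. The 92 steps counted for this class have their median correction at +2.1 kcal/mol, and four in five of the corrections lie between +1.8 kcal/mol and +2.5 kcal/mol; the step told here stands inside that range. On a further step of the class the estimate of the reaction energy with zero-point energy is its electronic reaction energy plus 2.1 kcal/mol, give or take 0.4 kcal/mol, as far as that range reaches from the median; such a margin covers the correction alone and says nothing of how accurate either reaction energy is. Here the rule by the count of molecules leaves -24.8 kcal/mol as it stands, and the calculation gives -22.6 kcal/mol: a gap of 2.2 kcal/mol, outside that rule's margin of 1.8 kcal/mol. By the class's rule the estimate is -24.8 kcal/mol plus 2.1 kcal/mol, or -22.7 kcal/mol: a gap of 0.1 kcal/mol to the computed -22.6 kcal/mol, inside that rule's margin of 0.4 kcal/mol; on this step the class's rule is the closer of the two.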